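Look at the two structures as drawn, `CC[C@@:5]1(C2CC2)[CH2:7][C:8](=O)[O:1]1` and `CC[C@@:5]1(c2ccncc2)[CH2:7][C:8](=O)[O:1]1`, and tell me what you see. Each one is built on a ring of four atoms. Now take the labels around that ring: C5 is bonded to O1 and C7, C7 is a methylene carbon, and C8 is the carbonyl carbon, bonded to C7 and O1. C5 also carries an ethyl group and one further group. What have we changed? Only that further group: cyclopropyl in one member, 4-pyridyl in the other.

Where does that group sit relative to the reacting atoms? Directly on one of them, C5. C5-O1 breaks in this step. C7-C8 breaks as well. C7-C5 rises to a double bond and O1-C8 rises to a double bond. You end up with carbon dioxide and an alkene, `C=C(CC)C1CC1` in one member and `C=C(CC)c1ccncc1` in the other.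

What would you guess from the structures alone? The forecaster reasoned that positive charge would build at C5 as C5-O1 broke. It reasoned that the barrier should answer to how well the group on C5 could stabilize that charge. The forecaster thought that a cyclopropyl group would be an excellent cation stabilizer. It thought that the ring nitrogen of the 4-pyridyl group would withdraw electron density and leave that ring donating much less. It expected the cyclopropyl member to have the lower barrier, and it guessed a figure for the gap.

Unless something else is named, an energy here is an electronic energy at ωB97M-V/def2-TZVP on geometries from B3LYP-D3(BJ)/def2-SVP in the gas phase, and a barrier is counted from the reactant at its lowest located minimum. Concerning the order of the two members, the blind forecast that the cyclopropyl member would have the lower barrier holds: the barrier in electronic energy above the reactant at its lowest located minimum at ωB97M-V/def2-TZVP//B3LYP-D3(BJ)/def2-SVP in the gas phase for the cyclopropyl member, 35.6 kcal/mol, is lower than that for the 4-pyridyl member, 40.1 kcal/mol. The blind forecast of 2.5 kcal/mol for the gap by which the cyclopropyl member would lie below the other, both barriers taken in electronic energy above the reactant at its lowest located minimum at ωB97M-V/def2-TZVP//B3LYP-D3(BJ)/def2-SVP in the gas phase, came out 2.0 kcal/mol too small, which counts as a hit. With the 4-pyridyl group on C5 in place of the cyclopropyl group, the barrier in electronic energy above the reactant at its lowest located minimum at ωB97M-V/def2-TZVP//B3LYP-D3(BJ)/def2-SVP in the gas phase of the 4-pyridyl member lies 4.5 kcal/mol above that of the cyclopropyl member.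

Now open up the two transition states, and keep one convention in mind: the bond orders are of Wiberg's kind, in the IAO basis, at B3LYP-D3(BJ)/def2-SVP. The group we changed stands on C5, and the bond to ask about is C5-O1, with C7-C8 beside it. At the transition state of the cyclopropyl member, C5-O1 is further along than C7-C8, and C5-O1 is further along than C7-C8 at the transition state of the 4-pyridyl member. How do the two members compare on those bonds? The two members are about the same in the mean share of their change in bond order that the two breaking bonds have made, the share of its change in bond order that C7-C8 has made and the share of its change in bond order that C5-O1 has made, all at the transition state. How evenly do the bonds change in each? The cyclopropyl member has a synchronicity of 0.56 at the transition state of the cyclopropyl member, and the 4-pyridyl member has a synchronicity of 0.61 at the transition state of the 4-pyridyl member. Where on the path does the saddle point stand? The transition state is central in both members.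

And where does the step end, once you have the separated products? The reaction energy in electronic energy between the separate, relaxed molecules of the two sides at ωB97M-V/def2-TZVP//B3LYP-D3(BJ)/def2-SVP in the gas phase for the 4-pyridyl member, -6.5 kcal/mol, is lower than that for the cyclopropyl member, -3.9 kcal/mol. One question remains for you: what do the barriers look like with the method that made the geometries? The barrier in electronic energy above the reactant at its lowest located minimum at B3LYP-D3(BJ)/def2-SVP in the gas phase for the 4-pyridyl member, 34.5 kcal/mol, is higher than that for the cyclopropyl member, 31.4 kcal/mol.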